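The bonds I have to make are laid out in this drawing of the chloro member, `Cl[C:8]([CH:5]=[CH2:9])=[CH2:6].c1cncc(C[CH:1]=[O:4])c1>>Cl[C:8]1=[CH:5][CH2:9][O:4][C@H:1](Cc2cccnc2)[CH2:6]1`: C6-C1 forms and C9-O4 forms. Nothing is cut outright. C1-O4 drops to a single bond, C6-C8 drops to a single bond, C5-C9 drops to a single bond, and C8-C5 rises to a double bond. The diene `[CH2:9]=[CH:5][C:8](=[CH2:6])Cl` brings the four carbons C6, C8, C5 and C9, and the aldehyde `[O:4]=[CH:1]Cc1cccnc1` brings C1 and O4. At the transition state those atoms form a ring of six, in every member. The product `Cl[C:8]1=[CH:5][CH2:9][O:4][C@H:1](Cc2cccnc2)[CH2:6]1` keeps that ring, with oxygen as one ring atom and the aldehyde's side chain still on C1.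

Six members do this same job, and they differ in one place only: the group on C8. The aldehyde stays the same throughout. C8 is bonded to C6 and to C5, so the group stands right beside C6, one carbon end of the new bonds, while C9, the other carbon end, lies two bonds away from C8.

As drawn, the members fall into two lots. The chloro, bromo and fluoro members join a halogen atom straight to C8, as in `[CH2:9]=[CH:5][C:8](=[CH2:6])Br` and `[CH2:9]=[CH:5][C:8](=[CH2:6])F`. The methyl, trifluoromethyl and formyl members join a carbon to C8, as in `C=CC(=C)C`, `C=CC(=C)C(F)(F)F` and `C=CC(=C)C=O`.

What does changing the group on C8 do to the height of the climb? Which other quantity moves from member to member along with it?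

Here the level is ωB97M-V/def2-TZVP//B3LYP-D3(BJ)/def2-SVP in the gas phase, energies are told in electronic energy and a barrier is measured from the separated molecules, save where something else is named. I take the members in pairs. The barrier in electronic energy above the separated molecules at ωB97M-V/def2-TZVP//B3LYP-D3(BJ)/def2-SVP in the gas phase for the chloro member, 23.5 kcal/mol, and that for the bromo member, 23.7 kcal/mol, are about the same. Beside those stand the methyl and trifluoromethyl members, where the barrier in electronic energy above the separated molecules at ωB97M-V/def2-TZVP//B3LYP-D3(BJ)/def2-SVP in the gas phase for the methyl member, 24.0 kcal/mol, and that for the trifluoromethyl member, 23.8 kcal/mol, are about the same. In the remaining pair, the barrier in electronic energy above the separated molecules at ωB97M-V/def2-TZVP//B3LYP-D3(BJ)/def2-SVP in the gas phase for the fluoro member, 22.5 kcal/mol, and that for the formyl member, 22.3 kcal/mol, are about the same. Over all six, the calculation comes to a range of 1.7 kcal/mol between the lowest and the highest value of the barrier in electronic energy above the separated molecules at ωB97M-V/def2-TZVP//B3LYP-D3(BJ)/def2-SVP in the gas phase in the series.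

Now the reaction energies, beginning with that remaining pair. The calculation arrives at a reaction energy for the fluoro member of -29.0 kcal/mol in electronic energy between the separate, relaxed molecules of the two sides at ωB97M-V/def2-TZVP//B3LYP-D3(BJ)/def2-SVP in the gas phase. The formyl ring comes in with a reaction energy for the formyl member of -32.8 kcal/mol in electronic energy between the separate, relaxed molecules of the two sides at ωB97M-V/def2-TZVP//B3LYP-D3(BJ)/def2-SVP in the gas phase. Does the reaction energy go along with the barrier here?

Among the six members, in three of the five pairs that differ in both, the lower barrier in electronic energy above the separated molecules at ωB97M-V/def2-TZVP//B3LYP-D3(BJ)/def2-SVP in the gas phase goes with the lower reaction energy between the separate, relaxed molecules of the two sides, in the other two with the higher: the two do not go one way together; in two further pairs the barrier differs though the reaction energy does not.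

Next, the two new bonds at the transition state. How long is each one in the optimised structures? In rising order of the length of C6-C1 at the transition state: the chloro member, 2.02 Å, and the formyl member, 2.02 Å, and the methyl member, 2.02 Å, and the bromo member, 2.03 Å, and the fluoro member, 2.05 Å, about the same; the trifluoromethyl member, 2.09 Å. For the other new bond, the calculation has C9-O4 at 2.06 Å at the transition state of the chloro member, C9-O4 at 2.05 Å at the transition state of the bromo member and C9-O4 at 2.08 Å at the transition state of the methyl member. The remaining three members have C9-O4 at 1.98 Å at the transition state of the trifluoromethyl member, C9-O4 at 2.02 Å at the transition state of the fluoro member and C9-O4 at 2.08 Å at the transition state of the formyl member.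

Lengths are one way of looking at a bond in the making, and bond orders are another. For these, by bond order is meant the Wiberg bond order in the IAO basis, by charge the IAO charge, at B3LYP-D3(BJ)/def2-SVP. How far has each new bond come in the methyl member? There, C6-C1 stands at 48% of its change in bond order at the transition state of the methyl member, and C9-O4 stands at 33% of its change in bond order. At the transition state of the methyl member, C9-O4 is less advanced than C6-C1. The same two figures for the trifluoromethyl group run like this: C6-C1 stands at 44% of its change in bond order at the transition state of the trifluoromethyl member, and C9-O4 stands at 38% of its change in bond order. With fluorine on C8, C6-C1 stands at 48% of its change in bond order at the transition state of the fluoro member, and C9-O4 stands at 37% of its change in bond order. As for where the saddle point sits on the path, the transition state is central in all six members.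

Then there is C8 itself, the atom that carries the group. What charge does it hold in each starting diene? In rising order of the charge on C8 at the reactant end of the path: the formyl member, -0.05 e, and the trifluoromethyl member, -0.05 e, and the bromo member, -0.03 e, about the same; the chloro member, 0.01 e, and the methyl member, 0.03 e, about the same; the fluoro member, 0.28 e. Across the series the barrier in electronic energy above the separated molecules at ωB97M-V/def2-TZVP//B3LYP-D3(BJ)/def2-SVP in the gas phase shows no usable straight-line relation with the charge on C8 at the reactant end of the path.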